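Groups at the reacting atoms first, as drawn in `C[C:7]([O:6]/[CH:9]=N\N)=[CH2:2]>>C[C:7](=[O:6])[CH2:2]/[CH:9]=N\N`: C7 carries a methyl group, C2 is the methylene end of the double bond to C7, and C9 carries one hydrogen and a double bond to a nitrogen that bears an amino group. In this step, as in every member of its class, a carbon-carbon bond forms, a carbon-oxygen bond breaks, a carbon-oxygen single bond becomes a double bond and a carbon-carbon double bond becomes a single bond; the members are steps that start from one molecule, all from a public data set and recomputed here. Membership goes by the changing bonds and by which of them share an atom, not by what else the molecule bears; the largest member has 10 non-hydrogen atoms. The reactant is an open chain, and O6 is the link in it: it joins C7, an alkene carbon, to C9, the carbon of the carbon-nitrogen double bond. The path from C2 to C9 along the chain runs through C7 and O6, so these two carbons stand three bonds apart. C2, C7, O6 and C9 are the reacting atoms, and at the saddle point they form a ring of four atoms. Four bonds change among them: C9-C2 forms, C9-O6 breaks, C7-O6 rises to a double bond and C7-C2 drops to a single bond. The product is a ketone that also bears a hydrazone end: C7 is now the carbonyl carbon with O6 as its oxygen, C2 is a methylene group bonded to both C7 and C9, and C9 bears C2 where it bore O6. Both barriers count from the minimum at the reactant end of the path, at B3LYP-D3(BJ)/def2-SVP in the gas phase, with geometries and harmonic frequencies of that level; in this class one molecule passes through the saddle point. Zero-point energy is what a molecule's vibrations keep at absolute zero; a barrier takes in its change from starting point to saddle point. In electronic energy the barrier is 59.7 kcal/mol, with zero-point energy 56.9 kcal/mol: this step's correction comes to -2.8 kcal/mol. Counted over 79 of the class's steps, the correction has a median of -2.3 kcal/mol; the middle four fifths reach from -3.1 kcal/mol to -1.4 kcal/mol; the step told here lies inside that range. On a further step of the class take 2.3 kcal/mol off the electronic barrier and keep a margin of 0.9 kcal/mol: that held in at least four of five counted steps. Applied here the rule yields 57.4 kcal/mol, the calculation 56.9 kcal/mol; that leaves 0.5 kcal/mol, which is inside the margin.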